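I look at the drawing first. The dipole is `CC/[CH:9]=[N+:6](/C)[CH2-:2]`: C2 is a bare methylene end, N6 carries a methyl group, and C9 carries an ethyl group. One alkene is `C/[CH:7]=[CH:8]/CO`, with a methyl group on C7 and a hydroxymethyl group on C8. The other is `CO/[CH:8]=[CH:7]/C`, with the same methyl group on C7 and a methoxy group on C8. The reaction as drawn is `CC/[CH:9]=[N+:6](/C)[CH2-:2].C/[CH:7]=[CH:8]/CO>>CC[C@H:9]1[N:6](C)[CH2:2][C@@H:8](CO)[C@@H:7]1C`, and the methoxy partner enters it in the same way.

Two bonds form, C9-C7 and C2-C8. C7-C8 and C9-N6 each drop to a single bond. Only the group on C8 differs, and C8 is itself a reacting atom. In the hydroxymethyl member the oxygen stands one carbon away from C8. In the methoxy member the oxygen stands on C8.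

What can be argued from these structures alone? The forecaster reasoned that a dipole with no stabilising group should react best with an alkene whose empty orbital lies low. It reasoned that the hydroxymethyl group would leave its alkene close to an ordinary dialkyl alkene. The forecaster pictured the hydroxyl hydrogen reaching N6 or C2 and holding the two partners together. The forecaster argued that the oxygen lone pair on C8 would raise the empty orbital of the other alkene. It expected the forming C2-C8 bond to meet repulsion at that carbon. It thought the methoxy group would offer nothing to compensate. The forecaster expected the hydroxymethyl member to have the lower barrier. It guessed a size for the gap as well.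

Unless something else is named, an energy here is an electronic energy at ωB97M-V/def2-TZVP on geometries from B3LYP-D3(BJ)/def2-SVP in the gas phase and a barrier is counted from the separated molecules. The blind forecast that the hydroxymethyl member would have the lower barrier holds: the barrier in electronic energy above the separated molecules at ωB97M-V/def2-TZVP//B3LYP-D3(BJ)/def2-SVP in the gas phase for the hydroxymethyl member, 1.9 kcal/mol, is lower than that for the methoxy member, 5.7 kcal/mol. As for the size of that gap, the blind forecast of 4.0 kcal/mol for the gap by which the hydroxymethyl member would lie below the other, both barriers taken in electronic energy above the separated molecules at ωB97M-V/def2-TZVP//B3LYP-D3(BJ)/def2-SVP in the gas phase, came out 0.2 kcal/mol too large, which counts as a hit. For the swap at C8, the barrier in electronic energy above the separated molecules at ωB97M-V/def2-TZVP//B3LYP-D3(BJ)/def2-SVP in the gas phase of the methoxy member lies 3.8 kcal/mol above that of the hydroxymethyl member.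

Now I go to the transition states, one bond at a time. I start at C8, the atom with the change. The bond to ask about there is C2-C8. The hydroxymethyl member shows a C2-C8 distance of 2.50 Å at the transition state of the hydroxymethyl member, and the methoxy member shows a C2-C8 distance of 2.53 Å at the transition state of the methoxy member. Next I cross to C7, at the other end of the alkene. C9-C7 at the transition state of the methoxy member, 2.35 Å, is shorter than that bond at the transition state of the hydroxymethyl member, 2.46 Å. Inside each member I set the two distances side by side. C2-C8 at the transition state of the hydroxymethyl member, 2.50 Å, is longer than C9-C7, 2.46 Å. C9-C7 at the transition state of the methoxy member, 2.35 Å, is shorter than C2-C8, 2.53 Å.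

Bond orders are Wiberg bond orders in the IAO basis, at B3LYP-D3(BJ)/def2-SVP. The two members are about the same in the share of its change in bond order that C9-C7 has made and the share of its change in bond order that C2-C8 has made, all at the transition state. At the transition state of the hydroxymethyl member, C9-C7 and C2-C8 are about equally far along, and C9-C7 and C2-C8 are about equally far along at the transition state of the methoxy member. On the place along the path, the transition state is early in both members.

Where does each step end? The reaction energy in electronic energy between the separate, relaxed molecules of the two sides at ωB97M-V/def2-TZVP//B3LYP-D3(BJ)/def2-SVP in the gas phase for the hydroxymethyl member, -75.4 kcal/mol, is lower than that for the methoxy member, -67.1 kcal/mol.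

Does the C9-C7 distance at the transition state go along with the barrier?

In this pair the lower barrier in electronic energy above the separated molecules at ωB97M-V/def2-TZVP//B3LYP-D3(BJ)/def2-SVP in the gas phase goes with the longer C9-C7 distance at the transition state.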